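I start from the step as drawn: `C/[CH:7]=[CH:3]/N.[H]/[N:4]=[CH:1]\N>>C[CH:7]1[CH:1](N)[NH:4][CH:3]1N`. Two bonds have to form, C7-C1 and C3-N4. Nothing has to break outright. C3-C7 drops to a single bond, and C1-N4 drops to a single bond. So C7, C1, N4 and C3 close into a four-membered ring in the product. The methyl group stays on C7, the amino groups stay on C1 and C3, and N4 keeps its hydrogen.

I commit to one saddle point for this step. There, the reacting atoms form a ring of four atoms. That saddle point and the minima on both sides were optimised at B3LYP-D3(BJ)/def2-SVP, in gas phase. Every other level is a single point on those geometries. Two questions are open. How high is the barrier at the geometry's own level? And what does each other level give for this saddle point?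

One convention from here on: barriers are counted from the separated molecules; unless something else is named they are given in electronic energy, in the gas phase, at B3LYP-D3(BJ)/def2-SVP. For this step the calculation finds a barrier of 49.7 kcal/mol in electronic energy above the separated molecules at B3LYP-D3(BJ)/def2-SVP in the gas phase.

Next I keep the basis set and take the dispersion term away. That single point gives a barrier of 56.3 kcal/mol in electronic energy above the separated molecules at B3LYP/def2-SVP//B3LYP-D3(BJ)/def2-SVP in the gas phase.

Now I change functional and basis set in one move. This single point gives a barrier of 53.3 kcal/mol in electronic energy above the separated molecules at ωB97M-V/def2-TZVP//B3LYP-D3(BJ)/def2-SVP in the gas phase.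

That settles the barriers, so I turn to the shifts, in the same order. What is the dispersion term worth at this saddle point? At B3LYP-D3(BJ)/def2-SVP, in electronic energy, the D3(BJ) dispersion term lowers the barrier, counted from the separated molecules, by 6.6 kcal/mol. And what separates the last level from the geometry's own? Set against B3LYP-D3(BJ)/def2-SVP, ωB97M-V/def2-TZVP//B3LYP-D3(BJ)/def2-SVP raises the barrier, counted from the separated molecules, by 3.7 kcal/mol, both in electronic energy in the gas phase.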